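How does this exchange run from start to finish: `C#[C:1][C:3](C)=O.C[CH2:4]C>>C[C:3](=O)[CH:4](C)C.C#[CH:1]`?

Let us begin with what the drawing shows. In `C#[C:1][C:3](C)=O`, C3 carries a methyl group and a doubly bonded oxygen, and it is joined to C1, the inner carbon of the triple bond. In `C[CH2:4]C`, C4 is the middle carbon of propane: it carries two methyl groups and the hydrogen H4. Now compare the two sides of the arrow. C4-H4 breaks and C3-C1 breaks; H4-C1 forms and C4-C3 forms. At the transition state the reacting atoms form a ring of four atoms.

The forecaster reasoned from these structures alone. The forecaster thought this exchange would be among the most difficult elementary steps, since a strong secondary carbon-hydrogen bond and the acyl-alkynyl bond would both have to be largely broken before the new bonds gave much back. The forecaster reasoned that the alkyne carbon C1 could carry negative charge and that the acyl carbon C3 would be electrophilic. It expected this polar character to lower the cost only somewhat. The forecaster reasoned that the bonds made and lost should roughly balance, so the transition state should sit near the middle of the path. The forecaster argued that hydrogen would move more readily than a heavy acetyl group, so C4-H4 should change before C4-C3. It expected a path that would run through the single transition state in two recognisable stages.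

Now to the calculation. Unless something else is named, an energy here is an electronic energy at B3LYP-D3(BJ)/def2-SVP in the gas phase, and a barrier is counted from the complex of the two partners. Bond orders are Wiberg bond orders in the IAO basis. Keep your eye on C3-C1 and C4-H4 here: at 26% of the stretch of the path in which the bonds change the electronic energy at B3LYP-D3(BJ)/def2-SVP in the gas phase is 45.1 kcal/mol above the complex of the two partners, with H4-C1 at 1.93 Å (bond order 0.02), C4-C3 at 2.39 Å (0.07), C4-H4 at 1.08 Å (0.78), C3-C1 at 1.75 Å (0.79).

Where does the transition state lie? The transition state comes at 64% of the stretch of the path in which the bonds change. What do the four bonds look like there? At 64% of the stretch of the path in which the bonds change the electronic energy at B3LYP-D3(BJ)/def2-SVP in the gas phase is 83.0 kcal/mol above the complex of the two partners, with H4-C1 at 1.51 Å (bond order 0.28), C4-C3 at 2.03 Å (0.37), C4-H4 at 1.35 Å (0.35), C3-C1 at 2.11 Å (0.30). Compare C3-C1 with the two forming bonds: at the transition state, C3-C1 is further along than H4-C1, and at the transition state, C3-C1 is further along than C4-C3. Now compare C4-H4 with the same two: at the transition state, H4-C1 is less advanced than C4-H4, and at the transition state, C4-C3 is less advanced than C4-H4. On the position of this saddle point, the blind forecast that the transition state would be central holds: judged by how far the bond changes have come at the transition state, 51% on average (under 40% early, over 60% late), the transition state is central; the per cent of the stretch says where it lies on the way, which is another measure.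

How high is the barrier? The calculation gives a barrier in electronic energy above the complex of the two partners at ωB97M-V/def2-TZVP//B3LYP-D3(BJ)/def2-SVP in the gas phase that comes to 84.5 kcal/mol. Beside it stands a barrier in electronic energy above the complex of the two partners at B3LYP-D3(BJ)/def2-SVP in the gas phase that comes to 83.0 kcal/mol. The blind forecast of 72.0 kcal/mol for the barrier in electronic energy above the complex of the two partners at B3LYP-D3(BJ)/def2-SVP in the gas phase lies 11.0 kcal/mol under the calculated value.

As for the sequence of the bond changes, the blind forecast that C4-H4 would change before C4-C3 along the path has the numbers leaning in its favour: they put C4-H4 ahead, though not by enough on every measure for a firm call. The shape of the path comes next: the forecast that the path would run in two stages does not hold: the path has a single stage.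

Now turn to H4 and its two carbons, C1 and C4: at 75% of the stretch of the path in which the bonds change the electronic energy at B3LYP-D3(BJ)/def2-SVP in the gas phase is 64.3 kcal/mol above the complex of the two partners, with H4-C1 at 1.11 Å (bond order 0.75), C4-C3 at 1.97 Å (0.65), C4-H4 at 1.74 Å (0.06), C3-C1 at 2.16 Å (0.13). The point at 75% of that stretch is not the path's end: its energy stands 65.1 kcal/mol above the minimum at the product end of the path. The step carries a -0.8 kcal/mol reaction energy in electronic energy between the minima at the two ends of the path at B3LYP-D3(BJ)/def2-SVP in the gas phase.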